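How high is the barrier for this molecule to lose carbon monoxide, and what does the transition state look like?

Let us start with what the forecaster had in hand. It could see the structures, the list of bonds that change, the level and the medium. It could see no energy, no length and no bond order from the calculation.

Here is the reaction as drawn: `NN[C:3](=O)[C:5](=[O:1])[CH2:8]N>>[O+:1]#[C-:5].NN[C:3](=O)[CH2:8]N`. Read it with me from the left. The chain holds three carbons in a row. C8 bears an amino group, C5 is the ketone carbon with O1 on it, and C3 is the carbonyl carbon of the hydrazide group. On the right stand carbon monoxide, made of C5 and O1, and a molecule in which C8 is bonded straight to C3. So two bonds break, C8-C5 and C3-C5, and one new bond forms, C8-C3. C5-O1 is drawn double on the left and triple on the right.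

The forecaster pictured a shift across three centres: C8 would slide from C5 over to C3 while C5 departed with O1. The forecaster reasoned that two carbon-carbon single bonds would be sacrificed and only one regained. It reasoned that the triple bond of the leaving carbon monoxide would be the extra compensation. The forecaster judged that this trade would be very demanding, and it expected the barrier to show that cost. The forecaster expected C8-C5 and C3-C5 both to be well extended at the transition state, and it expected C8-C5 to be the longer of the two. The forecaster reasoned that so much bond breaking would put the transition state toward the product side. It thought the carbon monoxide fragment would be nearly formed by then. It concluded that the transition state would be late.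

Now we go through the calculation one item at a time, and your first question, the height of the barrier, comes first. One convention is needed here: unless something else is named, an energy here is an electronic energy at ωB97M-V/def2-TZVP on geometries from B3LYP-D3(BJ)/def2-SVP in the gas phase, and a barrier is counted from the minimum at the reactant end of the path. The climb comes out as a barrier of 66.9 kcal/mol in electronic energy above the minimum at the reactant end of the path at ωB97M-V/def2-TZVP//B3LYP-D3(BJ)/def2-SVP in the gas phase. The blind forecast of 62.0 kcal/mol for the barrier in electronic energy above the minimum at the reactant end of the path at ωB97M-V/def2-TZVP//B3LYP-D3(BJ)/def2-SVP in the gas phase was 4.9 kcal/mol too low. The whole reaction comes with a reaction energy of -2.1 kcal/mol in electronic energy between the minima at the two ends of the path at ωB97M-V/def2-TZVP//B3LYP-D3(BJ)/def2-SVP in the gas phase.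

What kind of point is the transition state? The optimised structure has a single imaginary frequency of 499i cm-1. Three of the labelled atoms, C3, C5 and C8, form a ring there, and C5-O1 stands outside that ring. Which bonds carry the motion? Of the stretching of the three forming and breaking bonds in the imaginary mode, C8-C5 makes up 63%. Of the stretching of the three forming and breaking bonds in the imaginary mode, C8-C3 makes up 29%. Of the stretching of the three forming and breaking bonds in the imaginary mode, C3-C5 makes up 8%.

Next come the lengths, bond by bond. Take the bond that links C8 to C5. The path opens with C8-C5 measuring 1.52 Å at the reactant end of the path, and then comes C8-C5 measuring 2.26 Å at the transition state. The forecast of 2.15 Å for C8-C5 was 0.11 Å too short, which counts as a hit.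

The other breaking bond joins C3 to C5. Here the path starts with C3-C5 measuring 1.55 Å at the reactant end of the path, and then comes C3-C5 measuring 1.46 Å at the transition state. On this bond, the forecast of 2.05 Å for C3-C5 was 0.59 Å too long.

The new bond is the third length to look at. The transition state has C8-C3 measuring 2.16 Å, and the path ends with C8-C3 measuring 1.54 Å at the product end of the path.

That leaves your second question, the look of the transition state. One more convention comes in here: by bond order is meant the Wiberg bond order in the IAO basis, by charge the IAO charge, at B3LYP-D3(BJ)/def2-SVP. The transition state carries a bond order of 0.25 for C8-C3 at the transition state, with a bond order of 0.29 for C8-C5 and a bond order of 1.06 for C3-C5 beside it. The bond to oxygen shows a bond order of 2.02 for C5-O1. Set side by side, the bond order of C8-C5 at the transition state, 0.29, is smaller than that of C3-C5, 1.06.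

The charges on the three ring carbons can be read at both places. The reactant end of the path has 0.31 e on C5 at the reactant end of the path, 0.36 e on C3 and -0.17 e on C8. The transition state has 0.26 e on C5 at the transition state, 0.32 e on C3 and -0.15 e on C8.

Now put the bond orders on a scale from start to finish. C8-C5 has made 70% of its change in bond order, and C8-C3 has made 27% of its change in bond order. C3-C5 has made -17% of its change in bond order. At the transition state, C8-C3 is less advanced than C8-C5, and at the transition state, C3-C5 is less advanced than C8-C3. Along the reaction coordinate, the sequence can be stated too. Along the path C8-C5 changes before C8-C3, and along the path C3-C5 lags behind C8-C5. Along the path the bonds change in one stage. On average the three forming and breaking bonds stand at 26% of their change in bond order at the transition state. The blind forecast that the transition state would be late does not hold: the transition state is early.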